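Hydrogen member: `[CH:7]#[N+:9][CH2-:8].CCS[CH:6]=[CH2:2]>>CCS[C@H:6]1[CH:7]=[N:9][CH2:8][CH2:2]1`. Ethyl member: `CC[C:7]#[N+:9][CH2-:8].CCS[CH:6]=[CH2:2]>>CCS[C@H:6]1[C:7](CC)=[N:9][CH2:8][CH2:2]1`. One class holds both reactions shown: taken from left to right as drawn, either one is a 1,3-dipolar cycloaddition of a nitrile ylide to an alkene.

Same in both: the alkene partner, ethyl vinyl sulfide, with sulfur on C6 and C2 as its terminal methylene carbon, and the same bond changes. Left-hand side, each member: two separate molecules, that alkene and a nitrile ylide. The ylide is a three-atom chain C7, N9, C8: a triple bond joins C7 to N9, a single bond joins N9 to C8, N9 carries a formal plus charge and C8 a formal minus charge. Right-hand side, each member: one neutral molecule with a five-membered ring of four carbons and one nitrogen. New on the right are two carbon-carbon single bonds, C7-C6 and C8-C2. C6-C2 drops to a single bond, and the triple bond between C7 and N9 is drawn as a double bond. No bond breaks outright. The one change of group is on C7: the hydrogen member has a hydrogen atom there, the ethyl member an ethyl group. On the left C7 is the ylide's triple-bonded carbon, on the right the ring carbon double-bonded to N9, and on both sides the group stands directly on this atom whose bonds change.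

For both members the reaction energy is taken between the separate, relaxed molecules of the two sides, right-hand side less left-hand side; neither the level nor the medium changes: each number is a reaction energy at B3LYP-D3(BJ)/def2-SVP in the gas phase; lower means further towards the negative; at 1.0 kcal/mol or less apart, two reaction energies are too close to call; structures are not part of the comparison: reactants and products are those of B3LYP-D3(BJ)/def2-SVP, and so are the harmonic frequencies; the conditions behind a free energy are an ideal gas at 1 atm for each molecule, and 298.15 K; both reactions join two molecules into one; the entropy lost with the free motion of two molecules enters only the free energy, with a plus sign. For the reaction energy in electronic energy the calculation returns -70.3 kcal/mol for the hydrogen member and -72.1 kcal/mol for the ethyl member; the two differ by 1.8 kcal/mol, with the ethyl member the lower. The hydrogen member has a reaction energy of -50.6 kcal/mol in free energy, the ethyl member one of -51.7 kcal/mol: a difference of 1.1 kcal/mol, and the ethyl member lies lower. The difference, the ethyl member's reaction energy less the hydrogen member's, is what a formal exchange would cost or give: the ethyl member's reaction forwards together with the hydrogen member's backwards. The hydrogen member's reaction energy shifts by +19.7 kcal/mol between electronic energy and free energy; the ethyl member's shifts by +20.4 kcal/mol; that takes the difference from -1.8 kcal/mol to -1.1 kcal/mol: a change of 0.7 kcal/mol. For 328 counted pairs from 315 reactions of the class, a reaction energy shifts by 19.5 kcal/mol in the median, a difference by 0.5 kcal/mol (sizes only); eight in ten differences change by 0.9 kcal/mol at most; a lower member can be named in electronic energy in 225 pairs: in free energy the same member is lower in 198, the other in none, and the call is too close in 27; this pair was itself counted for the class. If a further pair from the class is to be judged, take the difference in free energy to be its value in electronic energy: within 0.9 kcal/mol of that value eight times out of ten; of the 225 ranked pairs the ranking survives in 198; single reaction energies are shifted at least twice as much, 19.5 kcal/mol against 0.5 kcal/mol in the median; whether the harmonic treatment is right in itself, these counts do not say. Held against that rule, this pair's difference changes by 0.7 kcal/mol, within the rule's 0.9 kcal/mol; in electronic energy as in free energy, the lower reaction energy belongs to the ethyl member.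

How often such an estimate holds was counted on some computed cases of the class; for further cases it may hold less often.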